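What happens to the bonds of the step `C/[CH:3]=[CH:6]/[CH2:2][SiH2:8]c1cccc([N+](=O)[O-])c1>>C[C@H:3]([CH:6]=[CH2:2])[SiH2:8]c1cccc([N+](=O)[O-])c1`, how far have they come at its saddle point, and where does that place this step among the steps of its class?

The bond to be made is Si8-C3 and the bond to be broken is Si8-C2. As drawn, from left to right, this step is a 1,3-silyl shift of an allylsilane. The reactant `C/[CH:3]=[CH:6]/[CH2:2][SiH2:8]c1cccc([N+](=O)[O-])c1` is a silane: its silicon atom Si8 carries two hydrogens, a benzene ring and the methylene carbon C2. C2 is joined by a single bond to C6, and C6 is joined by a double bond to C3, drawn trans. C3 bears one hydrogen and a methyl group, C6 bears one hydrogen, and C2 bears two hydrogens. The three carbons C2, C6 and C3 thus form an allyl unit, with silicon on its methylene end and the methyl group on its other end. The benzene ring carries one nitro group, meta to the ring carbon that holds silicon. This ring, its nitro group, the two hydrogens on silicon and the methyl group appear unchanged on both sides of the arrow.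

In the same step, Si8-C3 forms and Si8-C2 breaks, while C2-C6 rises to a double bond and C6-C3 drops to a single bond. The carbon that receives silicon is therefore the one bearing the methyl group, and the carbon that gives it up is the methylene carbon. No hydrogen changes its atom, so the product `[CH2:2]=[CH:6][C@@H:3](C)[SiH2:8]c1cccc([N+](=O)[O-])c1` is an isomer of the reactant. It is again a silane with the same aryl group and two hydrogens on Si8, and the other carbon neighbour of silicon is now C3. C2 has become a terminal methylene group, double-bonded to C6, which keeps its one hydrogen. C3 now carries four different groups: hydrogen, the methyl group, the vinyl unit made of C6 and C2, and the silyl group. It is drawn as a stereocentre with one definite configuration.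

Counted from the minimum at the reactant end of the path, the energies are electronic, at B3LYP-D3(BJ)/def2-SVP in the gas phase; how far a bond has come is measured by the share made of its change in Wiberg bond order from end to end of the path. This step's barrier is 48.3 kcal/mol and its reaction energy +3.7 kcal/mol. The saddle point has Si8-C3 at 2.28 Å (bond order 0.29) and Si8-C2 at 2.33 Å (bond order 0.27). 52%: so far, on the mean, the two forming and breaking bonds have come at the saddle point; over 45 steps of the class, computed alike, the median is 52%, and the middle eight tenths run from 50% to 54%: this step lies inside that span. Halved at the median of their reaction energies, +4.2 kcal/mol, these steps show a median of 51% at the saddle points of the less uphill half and of 53% in the other half: in this class the bonds have come less far at the saddle points of the less uphill steps; this step is of the less uphill half. Three classes computed alike, in the order of their median reaction energies, each with that median and with the median of how far the bonds have come at its saddle points: 47 steps of the kind a 1,3-dipolar cycloaddition of a nitrile ylide to an alkyne: -91.4 kcal/mol, 16%; 91 steps of the kind a [4+2] cycloaddition of an alpha-oxoketene with a carbonyl compound to a 1,3-dioxin-4-one: -23.1 kcal/mol, 24%; this step's own class, 45 steps: +4.2 kcal/mol, 52%. Of every 100 steps of this step's class 0 have the bond in Si8-C3's place further along at the saddle point, 100 the one in Si8-C2's place, and in 0 the two are level or no call can be made; in this step Si8-C2 is the further along. On a next step of this step's class allow for 2 points to either side of the class's median: eight of ten or more of its steps lie within that; less far the less uphill that next step is.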